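The moving part in both of these molecules is one single bond between two aromatic rings, and your question was about the price of turning that bond. Start with the drawings. In `[n:4]1(C[C@H]2c3c(C(O2)=O)cccc3)[c:7]([n:6][nH]c1=S)-[c:5]1[cH:2]cc[n:3]1[CH3:1]`, compound P, C5-C7 joins a five-membered ring holding one nitrogen, N3, to a five-membered ring holding three nitrogens, with a carbon double bonded to sulfur on the far side. In `C(CC)(CC)c1c2n(c(c1)C)[n:8][c:14]([c:15]([CH3:11])c2)-[c:9]1[c:12](cc(c[cH:13]1)OCC)[CH2:16]C`, compound Q, C14-C9 joins a benzene ring, with an ethoxy group across the ring from C9, to a six-membered ring holding two adjacent nitrogens, and that ring shares an edge with a five-membered ring. In each the step is a biaryl-type turn through the plane. What is alike is the layout: each bond links two ring carbons, and each ring offers two neighbours flanking it. What differs is the ring size, five and five in compound P, six and six in compound Q, and the set of neighbours. Both energies and geometries were obtained with the neural network potential OrbMol v2. Take compound P first. What stands beside the bond? Next to the axis of compound P, N4 bears a methylene carbon, N6 is bare, N3 bears a methyl group and C2 bears a hydrogen. Which neighbours meet on the way through? Going through the plane brings N3 of compound P past N6 and C2 past N4. How far does the bond turn? The twist about C5-C7 of compound P goes from about 50° in the starting form to 6° at the top of the barrier and to about 45° in the final form. Which contact do you check there? H1 belongs to the methyl group on N3. Where N3 of compound P passes N6, H1···N6 closes to 2.58 Å at the top of the barrier. What does all this cost? Counting starts at the first minimum, with gas-phase electronic energy. Turning C5-C7 takes a climb of 4.4 kcal/mol to the saddle point for compound P. Each barrier comes from one starting conformer only. And where does the turn end up? Counted from the start, the final form of compound P is 3.4 kcal/mol higher. The potential imitates ωB97M-V in def2-TZVPD. Compound Q now gets the same questions. Who stands beside its bond? Around C14-C9 of compound Q, N8 is bare, C15 bears a methyl group, C13 bears a hydrogen and C12 bears a methylene carbon. Who meets whom? Going through the plane brings C15 of compound Q past C13 and N8 past C12. How far does it turn? The twist of one ring against the other of compound Q moves from about 70° through 1° at the top of the barrier to about 75°. Read as a single torsion, where does the top sit? At the top of the barrier the torsion angle C15-C14-C9-C12 of compound Q comes to -179°. Which contacts do you check? H11 belongs to the methyl group on C15, and H13 is the ring hydrogen on C13. At the top of the barrier, where C15 of compound Q meets C13, H11···H13 is down to 1.92 Å. On the other edge, H16 sits on the methylene carbon attached to C12. Where N8 of compound Q passes C12, the nearest approach is N8···H16 at 2.27 Å. Does the bond itself stretch on the way? In the starting form C14-C9 of compound Q is 1.49 Å, at the top of the barrier 1.51 Å, in the final form 1.49 Å. Does the ring angle beside it open? In the starting form the angle C14-C9-C12 of compound Q is 122°, at the top of the barrier 124°, in the final form 121°. And the cost? Compound Q pays with a climb of 11.2 kcal/mol to the saddle point for compound Q. The end minus the start of compound Q comes to 0.1 kcal/mol, and the two count as level. Each molecule has one located saddle point here, and more may exist. Now back to your one line: which of the two pays less to turn? Compound P passes over a barrier 6.8 kcal/mol lower than that of compound Q. Lay the two drawings side by side once again, with their rings and substituents in view. These are different molecules, so a gap in barrier need not come from the axis alone.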